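The case opens with two drawn molecules. In `C[c:5]1[n:1][n:10][cH:9][n:4][n:11]1` a methyl group sits on C5 and a hydrogen on C9, and these two ring carbons stand opposite each other in the six-membered ring. In `CC(=O)N[CH:3]=[CH2:2]` the nitrogen of the amide group sits on C3, while C2 is a methylene end. The reaction as drawn is `C[c:5]1[n:1][n:10][cH:9][n:4][n:11]1.CC(=O)N[CH:3]=[CH2:2]>>CC(=O)N[C@@H:3]1[C@:5]2(C)[N:1]=[N:10][C@@H:9]([N:4]=[N:11]2)[CH2:2]1`.

The step drawn here, read from left to right, is a Diels-Alder reaction of an azine with an alkene.

Read from the structures, C5-C3 and C9-C2 are the two new bonds, and the two alkene carbons become a bridge between C5 and C9. C3-C2 drops to a single bond. C5-N1, C5-N11, C9-N4 and N10-C9 drop to single bonds, whereas N1-N10 and N4-N11 each rise to a double bond.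

The saddle point and the minima on both sides were optimised at B3LYP-D3(BJ)/def2-SVP, and every other level discussed here is a single point on those geometries. Two questions are open for this one saddle point. How high is the barrier, and what is the reaction energy? And how far do these two numbers differ from level to level on the same structures?

Barriers are counted from the separated molecules; unless something else is named they are given in electronic energy, in the gas phase, at B3LYP-D3(BJ)/def2-SVP. On the optimised structures, the calculation finds an 8.9 kcal/mol barrier in electronic energy above the separated molecules at B3LYP-D3(BJ)/def2-SVP in the gas phase. The two sides of the step are separated by a reaction energy of -19.1 kcal/mol in electronic energy between the separate, relaxed molecules of the two sides at B3LYP-D3(BJ)/def2-SVP in the gas phase.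

The level that shares its basis set with the geometry's level comes next, and it yields a 12.0 kcal/mol barrier in electronic energy above the separated molecules at ωB97X-D/def2-SVP//B3LYP-D3(BJ)/def2-SVP in the gas phase. For the two sides it yields a reaction energy of -24.2 kcal/mol in electronic energy between the separate, relaxed molecules of the two sides at ωB97X-D/def2-SVP//B3LYP-D3(BJ)/def2-SVP in the gas phase. Going from B3LYP-D3(BJ)/def2-SVP to ωB97X-D/def2-SVP//B3LYP-D3(BJ)/def2-SVP, in electronic energy in the gas phase, raises the barrier, counted from the separated molecules, by 3.1 kcal/mol.

Two levels remain, and both use a basis set other than the one of the geometry. The first of them places the saddle point at a 13.7 kcal/mol barrier in electronic energy above the separated molecules at M06-2X/def2-TZVP//B3LYP-D3(BJ)/def2-SVP in the gas phase. Its figure for the two sides is a reaction energy of -19.9 kcal/mol in electronic energy between the separate, relaxed molecules of the two sides at M06-2X/def2-TZVP//B3LYP-D3(BJ)/def2-SVP in the gas phase. Going from B3LYP-D3(BJ)/def2-SVP to M06-2X/def2-TZVP//B3LYP-D3(BJ)/def2-SVP, in electronic energy in the gas phase, raises the barrier, counted from the separated molecules, by 4.8 kcal/mol.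

The second of them places the same saddle point at an 8.6 kcal/mol barrier in electronic energy above the separated molecules at PBE0-D3(BJ)/def2-TZVP//B3LYP-D3(BJ)/def2-SVP in the gas phase. For the two sides it yields a reaction energy of -24.4 kcal/mol in electronic energy between the separate, relaxed molecules of the two sides at PBE0-D3(BJ)/def2-TZVP//B3LYP-D3(BJ)/def2-SVP in the gas phase. Going from B3LYP-D3(BJ)/def2-SVP to PBE0-D3(BJ)/def2-TZVP//B3LYP-D3(BJ)/def2-SVP, in electronic energy in the gas phase, moves the barrier, counted from the separated molecules, by 0.3 kcal/mol, which counts as about the same.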